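The bonds that have to be made and broken are read from the labelled reaction `O=[S:6]1(=O)[CH2:5][CH:8]=[CH:2][C:9](c2ccc(F)cc2)=[CH:3][CH2:1]1>>O=[S:6]=O.Fc1ccc(/[C:9](=[CH:2]/[CH:8]=[CH2:5])[CH:3]=[CH2:1])cc1`. The step drawn here, read from left to right, is a cheletropic loss of sulfur dioxide from a 2,7-dihydrothiepine 1,1-dioxide to a hexa-1,3,5-triene whose middle double bond is cis along the chain. Two bonds break, C5-S6 and C1-S6, and S6 is the atom they share. The reactant `O=[S:6]1(=O)[CH2:5][CH:8]=[CH:2][C:9](c2ccc(F)cc2)=[CH:3][CH2:1]1` is a seven-membered ring of six carbon atoms and one sulfur atom. S6 carries two oxygen atoms as a sulfonyl group, and C5 and C1 are methylene carbons, each bearing two hydrogen atoms. On the product side, sulfur dioxide `O=[S:6]=O` is a separate molecule in which S6 has no bond to carbon. The other product `[CH2:5]=[CH:8]/[CH:2]=[C:9](\[CH:3]=[CH2:1])c1ccc(F)cc1` is an open chain of six carbon atoms in the sequence C5, C8, C2, C9, C3, C1, with a methylene end at C5 and another at C1. No pair of atoms unbonded in the reactant becomes bonded. The new double bonds are drawn between atoms already joined: C5-C8 rises to a double bond at one end of the chain, C3-C1 rises to a double bond at the other, and C2-C9 rises to a double bond in the middle. C8-C2 drops to a single bond, and C9-C3 drops to a single bond. C9 carries a fluorophenyl group, with the fluorine para to C9. One carbon, C3, separates C9 from C1, and two carbons, C2 and C8, separate C9 from C5. Both reaction energies are differences between the separate, relaxed molecules of the two sides, product side less reactant side; energies, geometries and harmonic frequencies alike come from B3LYP-D3(BJ)/def2-SVP, gas phase; throughout this class one molecule becomes two; each species counts as an ideal gas at 1 atm, 298.15 K. For this step the calculation gives a reaction energy of 13.8 kcal/mol in electronic energy and of -4.2 kcal/mol in free energy: its correction is -18.0 kcal/mol. -15.1 kcal/mol is the entropy term by itself: splitting one molecule into two trades vibration for translation and rotation; the rest of the correction, -2.9 kcal/mol, is zero-point energy and thermal enthalpy. Over all 8,144 computed steps in which one molecule becomes two, whatever their class, none larger than 24 non-hydrogen atoms, around a median of -15.1 kcal/mol, four in five of the corrections lie from -17.1 kcal/mol to -13.3 kcal/mol; so a step of no known class is estimated by its electronic reaction energy less 15.1 kcal/mol, with 2.0 kcal/mol as the margin. The margin is too narrow for some kinds of splitting, though, which take off about 18 kcal/mol. In this one class 137 steps are counted: median correction -18.0 kcal/mol, four fifths of them between -18.7 kcal/mol and -17.6 kcal/mol; the step told here stands inside that range. For a further step of the class: take 18.0 kcal/mol off its electronic reaction energy to obtain the one in free energy; margin 0.7 kcal/mol (how far that range reaches from its median); a margin here is on the correction alone, not on the reaction energy's own accuracy. On this step the coarser rule gives -1.3 kcal/mol against -4.2 kcal/mol computed: 2.9 kcal/mol apart, outside the coarser rule's margin of 2.0 kcal/mol. The class's rule on this step: 13.8 kcal/mol less 18.0 kcal/mol gives -4.2 kcal/mol, which is the computed value to the tenth; here the class's rule comes nearer. B3LYP-D3(BJ)/def2-SVP puts this step's electronic reaction energy too low: on the same geometries ωB97M-V/def2-TZVP gives +21.6 kcal/mol. In free energy that makes +3.6 kcal/mol, which is uphill, not downhill.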